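What the forecaster had in front of it was the pair of structures, the bonds that change, the level of theory, the medium and the question asked; it had no number from the calculation. What the drawing cannot supply is how much each bond has changed at the transition state, or what energy that point costs. The reaction as drawn is `C[N+:5](C)([CH2:2][C:9](C1CC1)=[CH2:8])[O-:6]>>C[N:5](C)[O:6][CH2:8][C:9](C1CC1)=[CH2:2]`. The step drawn here, read from left to right, is a [2,3]-Meisenheimer rearrangement of an allylic amine oxide.

The structures can be read plainly. N5 carries two methyl groups, O6 and the methylene carbon C2, and it bears the formal positive charge, with the formal negative charge on O6. C2 is bonded to C9, which carries a cyclopropyl ring and a double bond to the terminal methylene carbon C8. In the product O6 is bonded to C8, and N5 is a neutral centre that keeps O6 and its two methyl groups. Read from left to right, C8-O6 forms and C2-N5 breaks, while C8-C9 drops to a single bond and C9-C2 rises to a double bond. The cyclopropyl ring takes no part in these drawn changes.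

The forecaster reasoned that the driving force should be large. It argued that a charge-separated reactant would give way to a neutral product with a complete carbon-oxygen bond. The forecaster concluded that a strongly exothermic step should have an early transition state. Such a transition state would have C2-N5 stretched by a limited amount and C8-O6 still long. The forecaster expected the forming C8-O6 distance to be noticeably longer than the breaking C2-N5 distance. The forecaster thought that positive charge would develop on the allyl fragment as C2-N5 loosened, and, mistakenly, that part of it would sit on C9; an allyl cation carries its charge on the end carbons, not the middle one. On that mistaken premise, it expected the cyclopropyl group on C9 to stabilize that electron demand through its bent bonds. That stabilization, it reasoned, should lower the barrier relative to an unsubstituted allyl case. The forecaster guessed a figure for the barrier and a figure for each distance.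

Consider the bond that breaks. The calculation starts from C2-N5 measuring 1.55 Å at the reactant end of the path and arrives at C2-N5 measuring 2.18 Å at the transition state. The forecast of 2.05 Å for C2-N5 came out 0.13 Å too short, which counts as a hit.

Next comes the forming bond. The optimised path shows C8-O6 measuring 1.42 Å at the product end of the path and C8-O6 measuring 2.20 Å at the transition state. The forecast of 2.30 Å for C8-O6 came out 0.10 Å too long, which counts as a hit.

With the geometry set down, the discussion moves to bonding and charge. Bond orders are Wiberg bond orders in the IAO basis and charges are IAO charges, at B3LYP-D3(BJ)/def2-SVP. The reactant and the transition state can be compared atom by atom at the four atoms of the changing bonds. The calculation sets -0.71 e on O6 at the reactant end of the path beside -0.47 e on O6 at the transition state. For nitrogen the pair is 0.28 e on N5 at the reactant end of the path and 0.16 e on N5 at the transition state. The carbon end bonded to nitrogen in the reactant shows -0.15 e on C2 at the reactant end of the path and -0.26 e on C2 at the transition state. The other carbon end shows -0.28 e on C8 at the reactant end of the path and -0.21 e on C8 at the transition state.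

The bonds being exchanged show a bond order of 0.34 for C2-N5 and a bond order of 0.30 for C8-O6. The carbon chain between them has a bond order of 1.39 for C9-C2 and a bond order of 1.50 for C8-C9. How much of each change has been completed is the next question. C2-N5 stands at 62% of its change in bond order, while C8-O6 stands at 32% of its change in bond order. On average the two forming and breaking bonds stand at 47% of their change in bond order. The blind forecast that the transition state would be early does not hold: this is a central transition state. As for the course of the path, along the path the bonds change in one stage. Along the path C8-O6 lags behind C2-N5.

The energies remain. Unless the sentence names something else, read every energy as electronic energy at ωB97M-V/def2-TZVP on geometries from B3LYP-D3(BJ)/def2-SVP in the gas phase and every barrier as measured from the reactant at its lowest located minimum. The step as a whole carries a -12.2 kcal/mol reaction energy in electronic energy between the reactant and the product, each at its lowest located minimum at ωB97M-V/def2-TZVP//B3LYP-D3(BJ)/def2-SVP in the gas phase. The calculation gives a barrier of 23.7 kcal/mol in electronic energy above the reactant at its lowest located minimum at ωB97M-V/def2-TZVP//B3LYP-D3(BJ)/def2-SVP in the gas phase. The blind forecast of 21.0 kcal/mol for the barrier in electronic energy above the reactant at its lowest located minimum at ωB97M-V/def2-TZVP//B3LYP-D3(BJ)/def2-SVP in the gas phase came out 2.7 kcal/mol too low.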